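`O=C1CC[N+:6](=[CH2:7])[N-:5]1.O=[N+]([O-])[CH:3]=[CH2:2]>>O=C1CC[N:6]2[CH2:7][CH2:2][C@@H:3]([N+](=O)[O-])[N:5]12`

`O=C1CC[N+:6](=[CH2:7])[N-:5]1.C[CH:3]=[CH2:2]>>C[C@@H:3]1[N:5]2C(=O)CC[N:6]2[CH2:7][CH2:2]1`

The two reactions drawn here belong to one class: read from left to right, each is a 1,3-dipolar cycloaddition of an azomethine imine to an alkene.

One group is all that differs: the nitro member has a nitro group where the methyl member has a methyl group, and it sits on C3 of the alkene, an atom that gains a bond in the reaction. The dipole is the same molecule in both. It is a five-membered ring made of N5, N6, two methylene carbons and a carbonyl carbon. N5 is bonded to the carbonyl carbon and carries the negative charge. N6 carries the positive charge and holds C7, a methylene end, by a double bond outside the ring. The alkene partner is nitroethene in the nitro member and propene in the methyl member, with C2 as its bare methylene end.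

Two bonds form in each reaction: C7-C2 and N5-C3. C7-N6 drops to a single bond, and so does C2-C3. No bond breaks. Each product has two rings. The original ring stays in place, and a new five-membered ring of N5, N6, C7, C2 and C3 closes onto it, the two rings sharing the bond between the nitrogens. Neither nitrogen of that bond carries a formal charge in the products.

Gaps of 1.0 kcal/mol or less are left uncalled; the numbers compared are electronic energies in the gas phase; a barrier means, for both members, the height above the separated molecules; each structure is the one optimised at B3LYP-D3(BJ)/def2-SVP, whatever the level of its energy. The members are compared by their endo transition states, and the exo ones are left out. The nitro member's barrier stands at 3.5 kcal/mol and the methyl member's at 10.7 kcal/mol at M06-2X/def2-TZVP; the nitro member's is the lower by 7.2 kcal/mol. At ωB97M-V/def2-TZVP one finds a barrier of 3.8 kcal/mol for the nitro member and of 10.1 kcal/mol for the methyl member: the two lie 6.3 kcal/mol apart, and the nitro member has the lower barrier. With the change of level the nitro member's barrier moves by +0.3 kcal/mol and the methyl member's by -0.6 kcal/mol; taken as the methyl member's barrier less the nitro member's, the gap is +7.2 kcal/mol at M06-2X/def2-TZVP and +6.3 kcal/mol at ωB97M-V/def2-TZVP, a move of 0.9 kcal/mol. Over 242 counted pairs, made of 267 reactions of this class, a single barrier moves by a median of 0.7 kcal/mol, the gap of a pair by a median of 0.2 kcal/mol, signs left aside; eight of ten gaps stay within 0.4 kcal/mol; the order that is called at M06-2X/def2-TZVP, in 189 pairs, stands at ωB97M-V/def2-TZVP in 182, is turned round in none and is too close to call in 7; this pair is one of those counted. If a further pair of this class is in question, carry the gap over from M06-2X/def2-TZVP to ωB97M-V/def2-TZVP unchanged and allow 0.4 kcal/mol, which covers eight cases of ten; a single barrier is another matter: its median move, 0.7 kcal/mol, is at least twice the gap's, 0.2 kcal/mol; these numbers are on the change of level alone, not on how true either level is. With 0.9 kcal/mol, the move of this pair's gap lies beyond the allowance of 0.4 kcal/mol; the order of the two holds, with the nitro member the lower at M06-2X/def2-TZVP as at ωB97M-V/def2-TZVP.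

How often such an estimate holds was counted on some computed cases of the class; for further cases it may hold less often.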